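The forecaster saw the drawn structures, the list of bonds that change, the level and the medium, and no number from the calculation. The reactant is `CC(C)N(N)N=O`, written with labels as `C[CH:9]([N:5](N)[N:6]=O)[CH3:7]`. In it C9 carries two methyl groups, one of them C7, and is bonded to N5. N5 bears an amino group and the nitroso nitrogen N6. The products are `C/[CH:9]=[N:5]/N` and `[CH3:7][N:6]=O`. Reading one side against the other, C9-C7 breaks, N5-N6 breaks and C7-N6 forms, while C9-N5 rises to a double bond. The methyl carbon therefore leaves one end of a chain of atoms and arrives at the other end, and the reacting atoms C7, C9, N5 and N6 close a ring of four atoms at the transition state.

From the structures alone, the forecaster reasoned that an alkyl group crossing so small a ring of reacting atoms would be costly in energy. It reasoned that a methyl group should migrate poorly, since it was thought to have neither a lone pair nor a pi system with which to bridge the two centres during the transfer. The forecaster argued that the nitroso group would weaken the nitrogen-nitrogen bond and that the amino group would support the developing imine. In the forecaster's view these features should help the products rather than the passage over the top, and the barrier was expected to stay large. The methyl group was expected to sit roughly midway between its old and its new partner. The forecaster pictured both of its partial bonds as stretched, and it reasoned that the new bond should stay somewhat the longer of the two since its formation would trail the cleavage slightly. The nitrogen-nitrogen bond was expected to be partly broken. The forecaster concluded that the geometry would look like neither end of the path.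

The geometry comes first. The optimised path starts with C9-C7 measuring 1.53 Å at the reactant end of the path and N5-N6 measuring 1.33 Å, and it ends with C7-N6 measuring 1.48 Å at the product end of the path. At the saddle point the migrating methyl carbon is found with C7-N6 measuring 2.20 Å at the transition state. On this new bond, the forecast of 2.15 Å for C7-N6 is 0.05 Å shorter than the calculated value and counts as a hit. The old bond of the same carbon appears as C9-C7 measuring 2.23 Å. The forecast of 2.05 Å for C9-C7 is 0.18 Å shorter than the calculated value. The third side of the ring is N5-N6 measuring 2.04 Å.

How far each bond has come is a matter of bond orders, and here the charges are IAO charges and the bond orders are of Wiberg's kind, in the IAO basis. The methyl carbon is held by C7-N6 with a bond order of 0.41 at the transition state and C9-C7 with a bond order of 0.36. For the two breaking bonds, the bond order of C9-C7 at the transition state, 0.36, and that of N5-N6, 0.36, are about the same. The bond between carbon and nitrogen that stays in the hydrazone is C9-N5 with a bond order of 1.35 at the transition state. In terms of progress, C7-N6 has covered 39% of the way to its product bond order, and N5-N6 has covered 72% of the way to its product bond order. On average the three forming and breaking bonds stand at 59% of their change in bond order. Regarding the place of the saddle point on the path, the blind forecast that the transition state would be central holds: this is a central transition state.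

The charges tell where electrons collect during the transfer. The methyl carbon goes from a charge of -0.39 e on C7 at the reactant end of the path to a charge of -0.49 e on C7 at the transition state. N5 goes from a charge of 0.04 e on N5 at the reactant end of the path to a charge of -0.18 e on N5 at the transition state.

The energies remain, and what follows is electronic energy at B3LYP-D3(BJ)/def2-SVP in the gas phase wherever nothing else is named, with each barrier counted from the minimum at the reactant end of the path. The two ends of the path are separated by a reaction energy in electronic energy between the minima at the two ends of the path at B3LYP-D3(BJ)/def2-SVP in the gas phase that comes to 26.6 kcal/mol. Single points on the same geometries give a barrier in electronic energy above the minimum at the reactant end of the path at M06-2X/def2-TZVP//B3LYP-D3(BJ)/def2-SVP in the gas phase that comes to 81.8 kcal/mol. A second functional yields a barrier in electronic energy above the minimum at the reactant end of the path at ωB97M-V/def2-TZVP//B3LYP-D3(BJ)/def2-SVP in the gas phase that comes to 81.4 kcal/mol. The optimisation itself has a barrier in electronic energy above the minimum at the reactant end of the path at B3LYP-D3(BJ)/def2-SVP in the gas phase that comes to 75.4 kcal/mol. As to the height of this climb, the blind forecast of 52.0 kcal/mol for the barrier in electronic energy above the minimum at the reactant end of the path at B3LYP-D3(BJ)/def2-SVP in the gas phase lies 23.4 kcal/mol under the calculated value.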